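`F/[CH:5]=[CH:7]/[CH:10]=[CH:11]\[CH:8]=[CH:9]/[CH2:1]c1ccccc1`

How high is the barrier of this hydrogen shift, and what does that number count from?

Begin with the drawing. C1 carries a phenyl ring and the hydrogen H1, and C5 carries a fluorine atom. Between them runs a chain of alternating double and single bonds, starting with the double bond on C5. The step as drawn is `F/[CH:5]=[CH:7]/[CH:10]=[CH:11]\[CH:8]=[CH:9]/[CH2:1]c1ccccc1>>F[CH2:5]\[CH:7]=[CH:10]/[CH:11]=[CH:8]\[CH:9]=[CH:1]\c1ccccc1`. The H1-C1 bond breaks and the H1-C5 bond forms. Along the chain, C1-C9, C8-C11 and C10-C7 rise to double bonds, and C9-C8, C11-C10 and C7-C5 drop to single bonds. As drawn, from left to right, this step is a [1,7]-sigmatropic hydrogen shift.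

What might you reason from the structures alone? One would expect the phenyl group on C1 to weaken the bond being broken. It should also spread any partial radical or charge at C1 in the saddle point. The forecaster reasoned that the fluorine would leave C5 somewhat electron poor, and that this would suit a hydrogen moving with partial hydride character. The forecaster assumed that the helical twist of the chain would cost some conjugation. For the overall energy, the forecaster reasoned that the product would gain conjugation between the phenyl ring and the chain. It thought the fluorine would change its stabilisation only slightly on moving to a saturated carbon. It expected the mixed double-bond geometries to temper that gain, and it expected a downhill step.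

A number needs a convention, and here energies are given in electronic energy at ωB97M-V/def2-TZVP//B3LYP-D3(BJ)/def2-SVP in the gas phase, unless something else is named, and a barrier is counted from the reactant at its lowest located minimum. The calculation gives a barrier of 27.8 kcal/mol in electronic energy above the reactant at its lowest located minimum at ωB97M-V/def2-TZVP//B3LYP-D3(BJ)/def2-SVP in the gas phase. On the height of the climb, the blind forecast of 26.0 kcal/mol for the barrier in electronic energy above the reactant at its lowest located minimum at ωB97M-V/def2-TZVP//B3LYP-D3(BJ)/def2-SVP in the gas phase lies 1.8 kcal/mol under the calculated value and counts as a hit.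

Now ask where the count begins. The path of this step has a minimum of its own at its reactant end. Counting from there yields a barrier of 22.9 kcal/mol in electronic energy above the minimum at the reactant end of the path at ωB97M-V/def2-TZVP//B3LYP-D3(BJ)/def2-SVP in the gas phase.

Next, hold the geometries fixed and change the level. On the geometries optimised at B3LYP-D3(BJ)/def2-SVP, the saddle point's and those of the minima on both sides, the barrier in electronic energy above the reactant at its lowest located minimum in the gas phase comes to 20.9 kcal/mol at B3LYP-D3(BJ)/def2-SVP, 22.2 kcal/mol at B3LYP-D3(BJ)/6-31G(d), 25.9 kcal/mol at M06-2X/6-31G(d), 24.8 kcal/mol at ωB97X-D/6-311+G(d,p) and 27.8 kcal/mol at ωB97M-V/def2-TZVP. Take the shifts one at a time. Set against B3LYP-D3(BJ)/def2-SVP, B3LYP-D3(BJ)/6-31G(d)//B3LYP-D3(BJ)/def2-SVP raises the barrier, counted from the reactant at its lowest located minimum, by 1.3 kcal/mol, both in electronic energy in the gas phase. Next, set against B3LYP-D3(BJ)/def2-SVP, M06-2X/6-31G(d)//B3LYP-D3(BJ)/def2-SVP raises the barrier, counted from the reactant at its lowest located minimum, by 5.0 kcal/mol, both in electronic energy in the gas phase. Then, set against B3LYP-D3(BJ)/def2-SVP, ωB97X-D/6-311+G(d,p)//B3LYP-D3(BJ)/def2-SVP raises the barrier, counted from the reactant at its lowest located minimum, by 3.9 kcal/mol, both in electronic energy in the gas phase.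

What remains is where the step leads. The path closes with a -1.9 kcal/mol reaction energy in electronic energy between the minima at the two ends of the path at ωB97M-V/def2-TZVP//B3LYP-D3(BJ)/def2-SVP in the gas phase. Beside it stands a -3.3 kcal/mol reaction energy in electronic energy between the minima at the two ends of the path at B3LYP-D3(BJ)/def2-SVP in the gas phase. Next comes a -1.2 kcal/mol reaction energy in electronic energy between the separate, relaxed molecules of the two sides at ωB97M-V/def2-TZVP//B3LYP-D3(BJ)/def2-SVP in the gas phase. The blind forecast of -6.0 kcal/mol for the reaction energy in electronic energy between the separate, relaxed molecules of the two sides at ωB97M-V/def2-TZVP//B3LYP-D3(BJ)/def2-SVP in the gas phase lies 4.8 kcal/mol under the calculated value.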